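`F[C:8]([CH:3]=[CH2:6])=[CH2:2].O=C1C=CC(=O)[CH:4]=[C:5]1Cl>>O=C1C=CC(=O)[C@@H:4]2[CH2:2][C:8](F)=[CH:3][CH2:6][C@:5]12Cl`

`Br[C:8]([CH:3]=[CH2:6])=[CH2:2].O=C1C=CC(=O)[CH:4]=[C:5]1Cl>>O=C1C=CC(=O)[C@H:4]2[CH2:2][C:8](Br)=[CH:3][CH2:6][C@@:5]12Cl`

One class holds both reactions shown: taken from left to right as drawn, either one is a Diels-Alder reaction.

The fluoro member carries a fluorine atom on C8 where the bromo member carries a bromine atom: that is the single change between the two structures. Halogen aside, the products are drawn as mirror images, but the hand is arbitrary: each reaction gives both enantiomers. On the left-hand side of each reaction stand two molecules. One is an open-chain diene with its four carbons in the order C2, C8, C3, C6, and with double bonds between C2 and C8 and between C3 and C6. The other is a chlorinated quinone ring in which C4 and C5 share a double bond. On the right-hand side stands one molecule. In both members it has two bonds that the left-hand side lacks: C6-C5 forms and C2-C4 forms. A new six-membered ring of C2, C8, C3, C6, C5 and C4 closes, fused to the quinone ring along C5-C4. C8-C2, C6-C3 and C5-C4 each drop to a single bond, and C3-C8 rises to a double bond. The changed halogen stands directly on C8 on both sides, so it sits on an atom whose bonds change. C8 has a part in neither new bond; it stands next to C2, one end of C2-C4.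

What is compared throughout is the electronic reaction energy in the gas phase; reactants and products keep the structures optimised at B3LYP-D3(BJ)/def2-SVP, at whichever level their energy is computed; either member's reaction energy is a difference between the separate, relaxed molecules of the two sides: right-hand side less left-hand side; lower means further towards the negative; at 1.0 kcal/mol or less apart, two reaction energies are too close to call.

At B3LYP-D3(BJ)/def2-SVP the fluoro member shows a reaction energy of -43.6 kcal/mol, the bromo member one of -45.3 kcal/mol; the two differ by 1.7 kcal/mol, with the bromo member the lower.

At B3LYP-D3(BJ)/def2-TZVP, -34.8 kcal/mol is computed as the reaction energy of the fluoro member, -36.4 kcal/mol as that of the bromo member; the bromo member's reaction energy is the lower of the two, by 1.6 kcal/mol.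

Run the bromo member's reaction forwards and the fluoro member's backwards, on paper: the energy of that exchange is the bromo member's reaction energy less the fluoro member's.

The shifts from B3LYP-D3(BJ)/def2-SVP to B3LYP-D3(BJ)/def2-TZVP are +8.8 kcal/mol (the fluoro member) and +8.9 kcal/mol (the bromo member); that takes the difference from -1.7 kcal/mol to -1.6 kcal/mol: a change of 0.1 kcal/mol.

The count for this class covers 3,580 pairs built from 3,825 reactions: 0.4 kcal/mol is the median size of a difference's change, 7.7 kcal/mol that of a reaction energy's shift; in eight pairs out of ten the change is 0.9 kcal/mol or less; 2,304 pairs can be ranked at B3LYP-D3(BJ)/def2-SVP, and at B3LYP-D3(BJ)/def2-TZVP the ranking is unchanged in 2,049, reversed in 27 and lost, as too close, in 228; this pair was itself counted.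

For one more pair from the class, take the difference as it stands at B3LYP-D3(BJ)/def2-SVP and use that value at B3LYP-D3(BJ)/def2-TZVP: eight pairs out of ten stay within 0.9 kcal/mol; the lower member stays the lower in 2,049 of 2,304 pairs that can be ranked; single reaction energies are shifted at least twice as much, 7.7 kcal/mol against 0.4 kcal/mol in the median; the 0.9 kcal/mol reflects how the differences scatter, not how accurate either level is.

The rule, applied to this pair, misses by 0.1 kcal/mol, within the 0.9 kcal/mol allowed; and the bromo member keeps the lower reaction energy from B3LYP-D3(BJ)/def2-SVP to B3LYP-D3(BJ)/def2-TZVP.

How often such an estimate holds was counted on some computed cases of the class; for further cases it may hold less often.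

The reaction energies are better taken from ωB97M-V/def2-TZVP, which on the same geometries gives -45.1 kcal/mol for the fluoro member and -46.4 kcal/mol for the bromo member.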